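`O=C1CC[N+:9](=[CH2:6])[N-:7]1.COB(OC)[C:5]#[CH:1]>>COB(OC)[C:5]1=[CH:1][CH2:6][N:9]2CCC(=O)[N:7]21`

`O=C1CC[N+:9](=[CH2:6])[N-:7]1.C[Si](C)(C)[C:5]#[CH:1]>>C[Si](C)(C)[C:5]1=[CH:1][CH2:6][N:9]2CCC(=O)[N:7]21`

The two reactions drawn here belong to one class: read from left to right, each is a 1,3-dipolar cycloaddition of an azomethine imine to an alkyne.

The single change between the two structures lies on the alkyne carbon C5: in the dimethoxyboryl member it carries a boron atom with two methoxy groups, and in the trimethylsilyl member a silicon atom with three methyl groups. Each alkyne is terminal, with a hydrogen atom on C1. C5 receives a new bond in the cycloaddition, so the varied group stands directly on a reacting atom. The azomethine imine is the same molecule in both members. Its five-membered ring holds N9, N7, a carbonyl carbon and two methylene carbons. N9 bears the formal positive charge and a double bond to C6, a methylene carbon outside the ring, while N7 bears the formal negative charge and is bonded to the carbonyl carbon. In both members two bonds form, C6-C1 and N7-C5, and no bond breaks outright. C6-N9 drops to a single bond, and C1-C5 drops to a double bond. Each product has two five-membered rings fused along the nitrogen-nitrogen bond. The new ring runs through C5, C1, C6, N9 and N7, and the varied group remains on C5.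

A barrier means, for both members, the height above the separated molecules; the barriers are given in electronic energy, in the gas phase; gaps of 1.0 kcal/mol or less are left uncalled; the geometries come from B3LYP-D3(BJ)/def2-SVP for both levels. The dimethoxyboryl member's barrier stands at 5.4 kcal/mol and the trimethylsilyl member's at 8.7 kcal/mol at M06-2X/def2-TZVP: the dimethoxyboryl member has the lower barrier, by 3.3 kcal/mol. At ωB97M-V/def2-TZVP the calculation gives 4.4 kcal/mol for the dimethoxyboryl member and 7.7 kcal/mol for the trimethylsilyl member, a gap of 3.3 kcal/mol with the dimethoxyboryl member as the lower. Set against M06-2X/def2-TZVP, ωB97M-V/def2-TZVP moves the dimethoxyboryl member's barrier by -1.0 kcal/mol and the trimethylsilyl member's by -1.0 kcal/mol; the gap, the trimethylsilyl member's barrier less the dimethoxyboryl member's, stays at +3.3 kcal/mol: unchanged to the tenth. With 79 pairs of 92 reactions of this class counted, the same change of level moves a barrier by 0.9 kcal/mol in the median and a pair's gap by 0.2 kcal/mol, sizes without sign; eight of ten gaps move by 0.3 kcal/mol or less; the order that is called at M06-2X/def2-TZVP, in 59 pairs, stands at ωB97M-V/def2-TZVP in 59, is turned round in none and is too close to call in none; this pair is one of those counted. Where a further pair of the class comes in, take the gap at M06-2X/def2-TZVP as the estimate of the gap at ωB97M-V/def2-TZVP, usually to within 0.3 kcal/mol; a barrier by itself moves by 0.9 kcal/mol in the median, at least twice as far as a gap (0.2 kcal/mol); how true either level is lies outside these numbers. This pair's gap moves by 0.0 kcal/mol, within the allowance of 0.3 kcal/mol; the order of the two holds, with the dimethoxyboryl member the lower at M06-2X/def2-TZVP as at ωB97M-V/def2-TZVP.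

How often such an estimate holds was counted on some computed cases of the class; for further cases it may hold less often.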